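The one position that varies in this series is the carbon bonded to sulfur, which carries two identical groups: 3-chlorophenyl, propyl, 2-chlorophenyl, isopropyl, methoxymethyl, 2-fluorophenyl or 4-chlorophenyl. The 3-chlorophenyl member serves as the drawn example: `Clc1cccc(C(c2cccc(Cl)c2)[S@H+:5][SiH2-:9])c1>>Clc1cccc(C(c2cccc(Cl)c2)[S:5][SiH3:9])c1`. In every reactant the sulfur S5 carries a formal positive charge and the hydrogen H5, and its neighbour, the silicon Si9, carries a formal negative charge. Si9-H5 forms and S5-H5 breaks in the same step, and the product is a neutral molecule with both formal charges gone. The atoms S5, Si9 and H5 bear the same labels in all seven members.

The groups are attached to the carbon bonded to S5, outside the set of reacting atoms. As drawn, the members fall into two sets. Four carry benzene rings with one halogen each, as in `[SiH2-][SH+]C(c1ccccc1Cl)c1ccccc1Cl`. In the 2-chlorophenyl and 2-fluorophenyl members the halogen stands on the ring atom next to the point of attachment; in the 3-chlorophenyl member one ring carbon separates the two, and in the 4-chlorophenyl member the halogen stands directly opposite. Three carry open chains, as in `COCC(COC)[SH+][SiH2-]`: propyl is unbranched, isopropyl branches at the atom bonded to that carbon, and methoxymethyl places an oxygen atom in each chain, two bonds from that carbon.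

Two questions stay open. How high is the barrier for each group, and which other quantity moves with it from member to member?

For the energies, what follows is electronic energy at ωB97M-V/def2-TZVP on geometries from B3LYP-D3(BJ)/def2-SVP in the gas phase, with each barrier counted from the reactant at its lowest located minimum, wherever nothing else is named. With one ring and one chain side by side, the barrier in electronic energy above the reactant at its lowest located minimum at ωB97M-V/def2-TZVP//B3LYP-D3(BJ)/def2-SVP in the gas phase for the 3-chlorophenyl member, 19.0 kcal/mol, and that for the propyl member, 19.2 kcal/mol, are about the same. For the halogen beside the point of attachment and the branched chain, the barrier in electronic energy above the reactant at its lowest located minimum at ωB97M-V/def2-TZVP//B3LYP-D3(BJ)/def2-SVP in the gas phase for the isopropyl member, 18.9 kcal/mol, is higher than that for the 2-chlorophenyl member, 17.7 kcal/mol. Among the rings themselves, the barrier in electronic energy above the reactant at its lowest located minimum at ωB97M-V/def2-TZVP//B3LYP-D3(BJ)/def2-SVP in the gas phase for the 2-fluorophenyl member, 18.8 kcal/mol, and that for the 4-chlorophenyl member, 17.9 kcal/mol, are about the same. Of the chains, the oxygen-bearing one remains, and the highest barrier in electronic energy above the reactant at its lowest located minimum at ωB97M-V/def2-TZVP//B3LYP-D3(BJ)/def2-SVP in the gas phase in the series is 22.8 kcal/mol, for the methoxymethyl member. The seven members span a range of 5.1 kcal/mol between the lowest and the highest value of the barrier in electronic energy above the reactant at its lowest located minimum at ωB97M-V/def2-TZVP//B3LYP-D3(BJ)/def2-SVP in the gas phase in the series.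

Next comes the saddle point itself. The charges are IAO charges and the bond orders are of Wiberg's kind, in the IAO basis, at B3LYP-D3(BJ)/def2-SVP. How far have the two bonds to H5 come there? The transition state is central in all seven members. For a ring member, the two forming and breaking bonds have made 54% of their change in bond order on average at the transition state of the 3-chlorophenyl member. Among the chains, the two forming and breaking bonds have made 57% of their change in bond order on average at the transition state of the propyl member; the two forming and breaking bonds have made 58% of their change in bond order on average at the transition state of the isopropyl member; the two forming and breaking bonds have made 59% of their change in bond order on average at the transition state of the methoxymethyl member. Does one of the two bonds run in front in that last case? Si9-H5 and S5-H5 are about equally far along at the transition state of the methoxymethyl member. Distance gives a second view of the new bond: the optimised structures have an Si9-H5 distance of 1.68 Å at the transition state of the 3-chlorophenyl member and an Si9-H5 distance of 1.65 Å at the transition state of the propyl member.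

Then the charges on the two heavy atoms between which H5 travels. In rising order of the charge on Si9 at the transition state: the 2-chlorophenyl member, 0.16 e, and the 2-fluorophenyl member, 0.16 e, and the 3-chlorophenyl member, 0.16 e, and the 4-chlorophenyl member, 0.16 e, and the isopropyl member, 0.17 e, and the propyl member, 0.17 e, about the same; the methoxymethyl member, 0.20 e. At the other atom, in rising order of the charge on S5 at the transition state: the isopropyl member, -0.06 e, and the methoxymethyl member, -0.06 e, and the propyl member, -0.06 e, about the same; the 4-chlorophenyl member, -0.03 e, and the 2-chlorophenyl member, -0.02 e, and the 2-fluorophenyl member, -0.02 e, and the 3-chlorophenyl member, -0.02 e, about the same. Does the charge on S5 at the transition state go along with the barrier?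

Among the seven members, in every pair that differs in both, the lower barrier in electronic energy above the reactant at its lowest located minimum at ωB97M-V/def2-TZVP//B3LYP-D3(BJ)/def2-SVP in the gas phase goes with the less negative charge on S5 at the transition state; in five further pairs the barrier differs though that charge does not.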